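The question: for `[N-]=[N+]=Nc1ccc(F)cc1` and `C#CCOC`, what barrier does each orientation of the cycloaddition have, and how do the two transition states compare?

Start from the drawn structures. In the azide `Fc1ccc([N:6]=[N+:4]=[N-:9])cc1` the fluorophenyl ring sits on N6, N4 is the middle nitrogen with the formal plus charge, and N9 is the bare terminal nitrogen with the formal minus charge. In the alkyne `COC[C:8]#[CH:1]` C8 carries the methoxymethyl group, and C1 carries a hydrogen. Each end of the azide can bond to either end of the alkyne, so two triazoles can be drawn.

The substituted carbon at terminal nitrogen path is drawn as `Fc1ccc([N:6]=[N+:4]=[N-:9])cc1.COC[C:8]#[CH:1]>>COC[c:8]1[n:9][n:4][n:6](-c2ccc(F)cc2)[cH:1]1`: N6-C1 forms and N9-C8 forms. The substituted carbon at substituted nitrogen path is drawn as `Fc1ccc([N:6]=[N+:4]=[N-:9])cc1.COC[C:8]#[CH:1]>>COC[c:8]1[n:6](-c2ccc(F)cc2)[n:4][n:9][cH:1]1`: N6-C8 forms and N9-C1 forms. On this second path C8 and N6, the two atoms that carry substituents, end up bonded to each other.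

The forecaster reasoned that the methoxymethyl group would leave the triple bond nearly unpolarised. The forecaster thought that the azide's own asymmetry would then pick neither pairing decisively. Contact between the substituents should decide the question. The forecaster pictured the methoxymethyl group on C8 coming up against the aryl ring on N6 as these two atoms bonded. The forecaster expected that the substituted carbon at terminal nitrogen path would have the lower barrier. The forecaster judged that this contact would also give the size of the gap.

Unless something else is named, barriers are counted from the separated molecules and given in electronic energy, in the gas phase, at ωB97M-V/def2-TZVP//B3LYP-D3(BJ)/def2-SVP. For the two saddle points, the blind forecast that the substituted carbon at terminal nitrogen path would have the lower barrier does not hold: the barrier in electronic energy above the separated molecules at ωB97M-V/def2-TZVP//B3LYP-D3(BJ)/def2-SVP in the gas phase on the substituted carbon at terminal nitrogen path, 18.7 kcal/mol, is higher than that on the substituted carbon at substituted nitrogen path, 17.4 kcal/mol. As a gap between the paths, the barrier in electronic energy above the separated molecules at ωB97M-V/def2-TZVP//B3LYP-D3(BJ)/def2-SVP in the gas phase of the substituted carbon at substituted nitrogen path lies 1.3 kcal/mol below that of the substituted carbon at terminal nitrogen path. The substituted carbon at substituted nitrogen path is favoured over the substituted carbon at terminal nitrogen path, of the paths computed. The blind forecast of 1.5 kcal/mol for the gap by which the substituted carbon at terminal nitrogen path would lie below the other, both barriers taken in electronic energy above the separated molecules at ωB97M-V/def2-TZVP//B3LYP-D3(BJ)/def2-SVP in the gas phase, came out 2.8 kcal/mol too large.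

What do the transition states look like? The bond orders are of Wiberg's kind, in the IAO basis, at B3LYP-D3(BJ)/def2-SVP. Begin with the bonds in the making. N6-C1 has made 21% of its change in bond order at the transition state of the substituted carbon at terminal nitrogen path, and N9-C8 has made 23% of its change in bond order. N9-C8 and N6-C1 are about equally far along at the transition state of the substituted carbon at terminal nitrogen path, and the same saddle point shows a synchronicity of 0.97 at the transition state of the substituted carbon at terminal nitrogen path.

The other path has its own pair of bonds to read. N6-C8 has made 20% of its change in bond order at the transition state of the substituted carbon at substituted nitrogen path, and N9-C1 has made 25% of its change in bond order. Its saddle point shows a synchronicity of 0.89 at the transition state of the substituted carbon at substituted nitrogen path.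

The means then stand side by side: the mean share of their change in bond order that the two forming bonds have made at the transition state of the substituted carbon at terminal nitrogen path, 22%, and that at the transition state of the substituted carbon at substituted nitrogen path, 22%, are about the same. Synchronicity is the next question, and the synchronicity at the transition state of the substituted carbon at substituted nitrogen path, 0.89, is smaller than that at the transition state of the substituted carbon at terminal nitrogen path, 0.97. As for position along the path, the transition state is early in both paths.

Past the saddle points lie the two triazole products, and the reaction energy in electronic energy between the separate, relaxed molecules of the two sides at ωB97M-V/def2-TZVP//B3LYP-D3(BJ)/def2-SVP in the gas phase on the substituted carbon at terminal nitrogen path, -73.3 kcal/mol, and that on the substituted carbon at substituted nitrogen path, -74.1 kcal/mol, are about the same. The barriers can be read once more from the energies that belong to the geometries themselves, and the barrier in electronic energy above the separated molecules at B3LYP-D3(BJ)/def2-SVP in the gas phase on the substituted carbon at substituted nitrogen path, 10.1 kcal/mol, is lower than that on the substituted carbon at terminal nitrogen path, 12.9 kcal/mol.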